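Start with what is drawn: `CC/[CH:1]=[CH:7]/[CH:9]=[CH2:3].Clc1ccccc1[CH:5]=[O:4]>>CC[C@@H:1]1[CH:7]=[CH:9][CH2:3][C@H:5](c2ccccc2Cl)[O:4]1`. C1 carries an ethyl group and one hydrogen, C7 and C9 carry one hydrogen each, and C3 is a methylene end. C5 is an aldehyde carbon: it bears one hydrogen and a benzene ring with a chlorine on the ring carbon next to the point of attachment. O4 is the aldehyde oxygen.

What has to change? Two bonds form, C3-C5 and C1-O4, and the product is a ring of six atoms that holds O4. C7-C9 rises to a double bond. C5-O4, C7-C1 and C3-C9 each drop to a single bond.

As drawn, from left to right, this step is a hetero-Diels-Alder reaction of a diene with a heterodienophile.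

What would one expect from these structures alone? The forecaster reasoned that a carbonyl would be a poor partner for a simple diene in the absence of an acid. The forecaster thought that the strong carbon-oxygen pi bond and the oxygen lone pairs would make the aldehyde reluctant. The ethyl group should give no strong polarization. The aryl ring should help by lowering the empty orbital on C5, and the chlorine should withdraw some density. For the energy of the whole step, the forecaster argued that two pi bonds would be traded for two new sigma bonds. It reasoned that a carbonyl pi bond would be stronger than an alkene pi bond, so the release should be smaller than in an all-carbon case.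

What must be settled before any figure can be read? The convention: energies are given in electronic energy at ωB97M-V/def2-TZVP//B3LYP-D3(BJ)/def2-SVP in the gas phase and a barrier is counted from the separated molecules, unless something else is named.

How high is the saddle point, then? The calculation finds a barrier of 19.9 kcal/mol above the separated molecules, in electronic energy at ωB97M-V/def2-TZVP//B3LYP-D3(BJ)/def2-SVP in the gas phase. As for that height, the blind forecast of 33.0 kcal/mol for the barrier in electronic energy above the separated molecules at ωB97M-V/def2-TZVP//B3LYP-D3(BJ)/def2-SVP in the gas phase was 13.1 kcal/mol too high.

What do the other kinds of energy say? Zero-point energy brings a barrier of 21.8 kcal/mol above the separated molecules, in electronic energy with zero-point energy at ωB97M-V/def2-TZVP//B3LYP-D3(BJ)/def2-SVP in the gas phase. Enthalpy yields a barrier of 20.9 kcal/mol above the separated molecules, in enthalpy at ωB97M-V/def2-TZVP//B3LYP-D3(BJ)/def2-SVP in the gas phase. Free energy in the harmonic treatment yields a barrier of 35.2 kcal/mol above the separated molecules, in free energy (harmonic, 1 atm) at ωB97M-V/def2-TZVP//B3LYP-D3(BJ)/def2-SVP in the gas phase. At B3LYP-D3(BJ)/def2-SVP in the gas phase, free energy (harmonic, 1 atm) in place of electronic energy raises the barrier, counted from the separated molecules, by 15.3 kcal/mol. Low modes after Grimme give a barrier of 36.4 kcal/mol above the separated molecules, in free energy (low modes after Grimme, 1 atm) at ωB97M-V/def2-TZVP//B3LYP-D3(BJ)/def2-SVP in the gas phase.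

One choice remains open. A standard state names the reference to which a free energy refers: for a dissolved molecule that is a fixed molar concentration, for a gas a fixed pressure. The harmonic treatment on the molar reference comes to a barrier of 33.4 kcal/mol above the separated molecules, in free energy (harmonic, 1 M) at ωB97M-V/def2-TZVP//B3LYP-D3(BJ)/def2-SVP in the gas phase. The low-mode treatment on that reference comes to a barrier of 34.5 kcal/mol above the separated molecules, in free energy (low modes after Grimme, 1 M) at ωB97M-V/def2-TZVP//B3LYP-D3(BJ)/def2-SVP in the gas phase.

Where does the step lead? The path shows a reaction energy that comes to -19.6 kcal/mol between the minima at the two ends of the path, in electronic energy at ωB97M-V/def2-TZVP//B3LYP-D3(BJ)/def2-SVP in the gas phase. The same minima give a reaction energy that comes to -15.4 kcal/mol between the minima at the two ends of the path, in electronic energy at B3LYP-D3(BJ)/def2-SVP in the gas phase. The two sides yield a reaction energy that comes to -28.3 kcal/mol between the separate, relaxed molecules of the two sides, in electronic energy at ωB97M-V/def2-TZVP//B3LYP-D3(BJ)/def2-SVP in the gas phase. The blind forecast of -17.0 kcal/mol for the reaction energy in electronic energy between the separate, relaxed molecules of the two sides at ωB97M-V/def2-TZVP//B3LYP-D3(BJ)/def2-SVP in the gas phase was 11.3 kcal/mol too high.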